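In `C[C:2](=[O:6])[C:10](C1CCC1)=[C:9]=[O:4]`, C10 carries a cyclobutyl ring and stands between two carbons that each bear an oxygen. On one side lies C2, an acetyl carbon with a methyl group and a double bond to O6. On the other lies C9, the central carbon of the ketene unit, with double bonds to C10 and to O4. The other partner, `[CH2:8]=[O:3]`, is formaldehyde: C8 is a methylene end with a double bond to O3. The drawn product is `C[C:2]1=[C:10](C2CCC2)[C:9](=[O:4])[O:3][CH2:8][O:6]1`, which holds a six-membered ring with a methyl group and a cyclobutyl group on its carbon-carbon double bond. The atoms of that ring, in order, are C2, C10, C9, O3, C8 and O6. Two bonds form, O6-C8 and C9-O3. C2-C10 rises to a double bond. O6-C2, C10-C9 and C8-O3 each drop to a single bond. As drawn, from left to right, this step is a [4+2] cycloaddition of an alpha-oxoketene with a carbonyl compound to a 1,3-dioxin-4-one.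

The drawing leaves the energies open, and also the way the two new bonds share the change. Energies here follow one convention: barriers are counted from the complex of the two partners; unless something else is named they are given in electronic energy, in the gas phase, at B3LYP-D3(BJ)/def2-SVP. For the bonds, by bond order is meant the Wiberg bond order in the IAO basis, by charge the IAO charge.

Where on the path does the transition state lie? The transition state lies at 33% of the stretch of the path in which the bonds change. The atoms to watch are O6 with C8, and C9 with O3. 33% into the stretch of the path in which the bonds change, the electronic energy at B3LYP-D3(BJ)/def2-SVP in the gas phase stands at 8.3 kcal/mol above the complex of the two partners; O6-C8 is 2.09 Å long (bond order 0.22), C9-O3 is 2.12 Å long (0.19). The climb to this saddle point comes to a barrier of 8.3 kcal/mol in electronic energy above the complex of the two partners at B3LYP-D3(BJ)/def2-SVP in the gas phase. The same structure carries a barrier of 11.5 kcal/mol in electronic energy above the complex of the two partners at ωB97M-V/def2-TZVP//B3LYP-D3(BJ)/def2-SVP in the gas phase. How far have the bond changes come at the transition state? Judged by how far the bond changes have come at the transition state, 20% on average (under 40% early, over 60% late), the transition state is early; the per cent of the stretch says where it lies on the way, which is another measure. Which of the two new bonds has come further there? O6-C8 and C9-O3 are about equally far along at the transition state. Do O6-C8 and C9-O3 change together or one after the other? Along the path O6-C8 and C9-O3 change together. Along the path the bonds change in one stage. Where on the stretch is each of the two half changed? O6-C8 is half changed at 55% of the stretch of the path in which the bonds change, and C9-O3 is half changed at 57% of that stretch.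

The bonds to read next are again O6-C8 and C9-O3. 98% into the stretch of the path in which the bonds change, the electronic energy at B3LYP-D3(BJ)/def2-SVP in the gas phase stands at 22.9 kcal/mol below the complex of the two partners; O6-C8 is 1.43 Å long (bond order 0.91), C9-O3 is 1.40 Å long (0.93). The point at 98% of that stretch is not the path's end: its energy stands 7.9 kcal/mol above the minimum at the product end of the path. The calculation gives a reaction energy of -30.8 kcal/mol in electronic energy between the minima at the two ends of the path at B3LYP-D3(BJ)/def2-SVP in the gas phase.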